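I start with what is drawn. `Cl[C:7]#[N+:8][O-:9]` has a chlorine on C7. C7 is joined to N8, and N8 is joined to O9. So the two open ends of this unit are C7 and O9. `COC[CH:6]=[CH2:3]` has a double bond between C6 and C3. C6 carries the methoxymethyl group. C3 is a bare methylene end.

Each end of the first unit must bond to one end of the double bond. That can be done in two ways. I write down both. The path called substituted carbon at carbon is `Cl[C:7]#[N+:8][O-:9].COC[CH:6]=[CH2:3]>>COC[C@H:6]1[C:7](Cl)=[N:8][O:9][CH2:3]1`. Here C7-C6 forms and O9-C3 forms, and the product is `COC[C@@H]1CON=C1Cl`. The path called substituted carbon at oxygen is `Cl[C:7]#[N+:8][O-:9].COC[CH:6]=[CH2:3]>>COC[C@H:6]1[O:9][N:8]=[C:7](Cl)[CH2:3]1`. Here C7-C3 forms and O9-C6 forms, and the product is `COC[C@@H:6]1[CH2:3][C:7](Cl)=[N:8][O:9]1`. In both, C6-C3 drops to a single bond and C7-N8 drops to a double bond. In both, the reacting atoms form a ring of five atoms at the transition state.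

What would one expect from the structures alone? The forecaster reasoned that the chlorine would drain electron density from the C7 unit. It reasoned that the filled orbital of the double bond would have its larger lobe on C3 and that the empty orbital of the C7 unit would have its larger lobe on C7. The forecaster expected that C7-C3 would be the best-matched new bond and that O9 would close onto C6. It thought that the chlorine and the methoxymethyl group would stand too close together on the rival path. The forecaster expected that the substituted carbon at oxygen path would have the lower barrier.

I fix the convention for energies: the level is ωB97M-V/def2-TZVP//B3LYP-D3(BJ)/def2-SVP in the gas phase and the energies are given in electronic energy, unless something else is named; a barrier is counted from the separated molecules. The blind forecast that the substituted carbon at oxygen path would have the lower barrier does not hold: the barrier in electronic energy above the separated molecules at ωB97M-V/def2-TZVP//B3LYP-D3(BJ)/def2-SVP in the gas phase on the substituted carbon at oxygen path, 9.0 kcal/mol, and that on the substituted carbon at carbon path, 9.4 kcal/mol, are about the same.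

Now the geometry. I need one convention for this step: by bond order is meant the Wiberg bond order in the IAO basis, at B3LYP-D3(BJ)/def2-SVP. The optimised structure of one saddle point has C7-C6 at 2.30 Å and O9-C3 at 2.34 Å at the transition state of the substituted carbon at carbon path. I ask how far those two bonds have moved. C7-C6 has made 26% of its change in bond order, and O9-C3 has made 23% of its change in bond order.

Now the other saddle point. The calculation has C7-C3 at 2.25 Å and O9-C6 at 2.50 Å at the transition state of the substituted carbon at oxygen path. Again I ask how far the two bonds have moved. C7-C3 has made 25% of its change in bond order, and O9-C6 has made 18% of its change in bond order.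

Where do these saddle points stand on the way to the products? The transition state is early in both paths.

I set the two heights side by side. The barrier in electronic energy above the separated molecules at ωB97M-V/def2-TZVP//B3LYP-D3(BJ)/def2-SVP in the gas phase of the substituted carbon at carbon path and that of the substituted carbon at oxygen path lie 0.4 kcal/mol apart, which counts as about the same. Which path do I name? The substituted carbon at oxygen path and the substituted carbon at carbon path lie too close to name a winner.

I take one more look at the barriers. The barrier in electronic energy above the separated molecules at B3LYP-D3(BJ)/def2-SVP in the gas phase on the substituted carbon at oxygen path, 3.8 kcal/mol, and that on the substituted carbon at carbon path, 4.5 kcal/mol, are about the same.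

The calculation also covers the products. The reaction energy in electronic energy between the separate, relaxed molecules of the two sides at ωB97M-V/def2-TZVP//B3LYP-D3(BJ)/def2-SVP in the gas phase on the substituted carbon at oxygen path, -63.7 kcal/mol, is lower than that on the substituted carbon at carbon path, -61.3 kcal/mol.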